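Both paths start from the same two molecules, the azide `Clc1cccc([N:2]=[N+:9]=[N-:8])c1` and the alkene `CS(=O)(=O)/[CH:7]=[CH:6]/C`. N2 carries the chlorinated aryl ring, N9 is the middle nitrogen and N8 the terminal one. C7 carries the methylsulfonyl group and C6 the methyl group. Whichever way the two molecules meet, the three nitrogens and the two alkene carbons close into a five-membered ring, two new bonds form, and C7-C6 and N2-N9 each drop to a single bond.

The fork is a matter of which end goes to which. One way runs `Clc1cccc([N:2]=[N+:9]=[N-:8])c1.CS(=O)(=O)/[CH:7]=[CH:6]/C>>CS(=O)(=O)[C@@H:7]1[N:2](c2cccc(Cl)c2)[N:9]=[N:8][C@H:6]1C`. Here N2-C7 and N8-C6 form, and the methylsulfonyl-bearing carbon ends up on the substituted nitrogen. The other way runs `Clc1cccc([N:2]=[N+:9]=[N-:8])c1.CS(=O)(=O)/[CH:7]=[CH:6]/C>>CS(=O)(=O)[C@H:7]1[N:8]=[N:9][N:2](c2cccc(Cl)c2)[C@@H:6]1C`. Here N2-C6 and N8-C7 form, and the methylsulfonyl-bearing carbon ends up on the terminal nitrogen. Call them the substituted-nitrogen path and the terminal-nitrogen path. The atoms are the same and the ring size is the same, and anyone planning this reaction wants to know what separates the two. How far have the new bonds come at each transition state? How high is each barrier? Do the two bonds of a path move evenly, or does one run ahead?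

For the bond changes, the bond orders are of Wiberg's kind, in the IAO basis, at B3LYP-D3(BJ)/def2-SVP. Take the substituted-nitrogen path. N2-C7 has covered 35% of the way to its product bond order at the transition state of the methylsulfonyl-bearing carbon at substituted nitrogen path, and N8-C6 has covered 45% of the way to its product bond order. Now turn to the terminal-nitrogen path, with the carbon ends swapped. N2-C6 has covered 33% of the way to its product bond order at the transition state of the methylsulfonyl-bearing carbon at terminal nitrogen path, and N8-C7 has covered 34% of the way to its product bond order.

Next comes the energy of each transition state, measured from the shared starting molecules. Energies are given in electronic energy at ωB97M-V/def2-TZVP//B3LYP-D3(BJ)/def2-SVP in the gas phase and a barrier is counted from the separated molecules, unless something else is named. Comparing the two transition states, going from the methylsulfonyl-bearing carbon at terminal nitrogen path to the methylsulfonyl-bearing carbon at substituted nitrogen path raises the barrier in electronic energy above the separated molecules at ωB97M-V/def2-TZVP//B3LYP-D3(BJ)/def2-SVP in the gas phase by 1.3 kcal/mol, from 18.4 kcal/mol to 19.7 kcal/mol. With both barriers in view, the methylsulfonyl-bearing carbon at terminal nitrogen path is favoured over the methylsulfonyl-bearing carbon at substituted nitrogen path, of the paths computed.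

What sets the two transition states apart? Begin with where they stand on the way from the two molecules to the ring: the transition state is early in both paths. How much bond making has each done by then? The mean share of their change in bond order that the two forming bonds have made at the transition state of the methylsulfonyl-bearing carbon at terminal nitrogen path, 33%, is smaller than that at the transition state of the methylsulfonyl-bearing carbon at substituted nitrogen path, 40%. How evenly do the two new bonds of each path move? The synchronicity at the transition state of the methylsulfonyl-bearing carbon at substituted nitrogen path, 0.87, is smaller than that at the transition state of the methylsulfonyl-bearing carbon at terminal nitrogen path, 0.98. Bond by bond, at the transition state of the methylsulfonyl-bearing carbon at terminal nitrogen path, N8-C7 and N2-C6 are about equally far along.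

And the two ring products? The reaction energy in electronic energy between the separate, relaxed molecules of the two sides at ωB97M-V/def2-TZVP//B3LYP-D3(BJ)/def2-SVP in the gas phase on the methylsulfonyl-bearing carbon at terminal nitrogen path, -31.4 kcal/mol, and that on the methylsulfonyl-bearing carbon at substituted nitrogen path, -30.5 kcal/mol, are about the same. One more look at the two transition states remains. The barrier in electronic energy above the separated molecules at B3LYP-D3(BJ)/def2-SVP in the gas phase on the methylsulfonyl-bearing carbon at terminal nitrogen path, 11.2 kcal/mol, and that on the methylsulfonyl-bearing carbon at substituted nitrogen path, 11.6 kcal/mol, are about the same.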